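Question: in `CC(C)[N-:4]/[N+:6](C)=[N:2]/C.[CH:5]#[CH:9]>>CC(C)[N:4]1[N:6](C)[N:2](C)[CH:5]=[CH:9]1`, which bonds between the labelled atoms have to be made and broken, what sits at the reacting atoms, and what barrier does the calculation give for this step and for a further one of its class?

As drawn, from left to right, this step is a 1,3-dipolar cycloaddition of an azimine to an alkyne.

N2-C5 and N4-C9 have to be made, and each joins an end nitrogen of the azimine to one carbon of ethyne. No drawn link between two atoms has to be broken outright: N2-N6 drops from a double to a single bond, and C5-C9 drops from a triple to a double bond. The azimine is an open chain of three nitrogens, N4, N6 and N2. N4 bears an isopropyl group and the formal negative charge, N6 bears a methyl group and the formal positive charge, and N2 bears a methyl group. Ethyne has one hydrogen on C5 and one on C9. The product `CC(C)[N:4]1[CH:9]=[CH:5][N:2](C)[N:6]1C` is a five-membered ring running N4, N6, N2, C5, C9 and back to N4, and it carries no formal charge.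

As its zero a barrier has the separated molecules; the level is B3LYP-D3(BJ)/def2-SVP throughout, and the kind of energy is electronic; no structure was relaxed in a solvent model: each such model acts on the gas-phase geometries as they are. For this step the calculation gives a barrier of 23.3 kcal/mol in the gas phase and of 23.0 kcal/mol in a conductor-like polarizable continuum model of toluene, a shift of -0.3 kcal/mol with the change of medium. Looking at all 406 counted steps of this class, the median of the shifts is +2.0 kcal/mol, and +0.8 kcal/mol to +3.3 kcal/mol is the span of eight in ten; this step, itself counted, lies below that span. With a further step of the class in view, its barrier in the gas phase plus 2.0 kcal/mol stands for the one in the conductor-like model of toluene, plus or minus 1.3 kcal/mol, the farthest that the span runs from its median; that margin is on the change of medium alone; at 1.3 kcal/mol the margin is over half of the median's 2.0 kcal/mol: the rule says which way the barrier shifts rather than how far. Carried out on this step, the rule gives 23.3 kcal/mol plus 2.0 kcal/mol, that is 25.3 kcal/mol; the barrier computed in the conductor-like model of toluene is 23.0 kcal/mol, and that leaves 2.3 kcal/mol, outside the margin; with nothing added the gap would be 0.3 kcal/mol: on this step the rule does worse than leaving the barrier as it is.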